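The forecaster thought at once of an ene-type step closing through a ring of six atoms. I follow that thought before I look at any number.

I fix the names. Partner A is `C/[N:1]=[C:8](\[CH3:3])OC`, which bears N1, C3, H3 and C8, and partner B is `[CH2:9]=[NH:5]`, which bears N5 and C9. The whole change is `[NH:5]=[CH2:9].CO/[C:8](=[N:1]/C)[CH3:3]>>CO[C:8]([N:1](C)[CH2:9][NH2:5])=[CH2:3]`. I read the bonds off the drawing. C9-N1 forms. N5-H3 forms. C3-H3 breaks. Six atoms take part: H3, C3, C8, N1, C9 and N5. The methoxy group sits on C8. H3 leaves a methyl carbon.

Now the reasoning toward the barrier. The forecaster reasoned that the methoxy group would push electron density toward N1 and make it a good nucleophile for C9. It reasoned that the methoxy group would also stabilise the emerging double bond at C8. The forecaster judged the small imine to be an open and electrophilic acceptor, and it thought that its nitrogen should take up a hydrogen readily. Against this the forecaster argued that a hydrogen on a plain methyl group would be a poor one to give away. It thought that trading a carbon-nitrogen pi bond for a carbon-carbon pi bond should leave only a modest driving force. From these points it expected a barrier above that of a simple cycloaddition, and it expected it to stay below that of a plain hydrocarbon ene reaction.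

Then the geometry. The forecaster reasoned that the hydrogen would have only a short way to travel while N1 approached a still planar carbon, so it expected the hydrogen transfer to run somewhat ahead. It expected the new bond from N1 to C9 to be well beyond its final length at the saddle point. It expected the hydrogen to be roughly midway in its transfer. From both it inferred that the transition state would lie in the middle region of the path.

Now I turn to the calculation, geometry before energy. The saddle point shows lengths of 1.18 Å for N5-H3 and 2.30 Å for C9-N1 and 1.60 Å for C3-H3 at the transition state. For reference, the ends of the path give N5-H3 at 1.02 Å at the product end of the path and C9-N1 at 1.48 Å. I need a convention for how far each bond has come: bond orders are Wiberg bond orders in the IAO basis and charges are IAO charges. On that scale, N5-H3 has made 64% of its change in bond order at the transition state. Then the carbon-nitrogen bond: C9-N1 has made 29% of its change in bond order. The breaking bond comes next: C3-H3 has made 69% of its change in bond order. As for the sequence, along the path C9-N1 lags behind N5-H3. As for the average, the three forming and breaking bonds have made 54% of their change in bond order on average at the transition state.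

How high is the climb? I settle the convention: energies are given in electronic energy at B3LYP-D3(BJ)/def2-SVP in the gas phase, unless something else is named, and a barrier is counted from the complex of the two partners. The calculation gives a barrier of 34.4 kcal/mol in electronic energy above the complex of the two partners at B3LYP-D3(BJ)/def2-SVP in the gas phase. Across the whole step it gives a reaction energy of -4.3 kcal/mol in electronic energy between the minima at the two ends of the path at B3LYP-D3(BJ)/def2-SVP in the gas phase.

What does bending each partner cost? In the calculation, the electronic distortion energy of partner B at B3LYP-D3(BJ)/def2-SVP in the gas phase, 4.2 kcal/mol, is smaller than that of partner A, 53.4 kcal/mol.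

Now the verdicts, item by item. On N5-H3: the blind forecast of 1.30 Å for N5-H3 at the transition state came out 0.12 Å too long, which counts as a hit. On C9-N1: the forecast of 2.00 Å for C9-N1 came out 0.30 Å too short. On the place of the saddle point along the path: the blind forecast that the transition state would be central holds: the transition state is central. On the barrier: the blind forecast of 28.0 kcal/mol for the barrier in electronic energy above the complex of the two partners at B3LYP-D3(BJ)/def2-SVP in the gas phase came out 6.4 kcal/mol too low.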